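I start with the two molecules as drawn. The first is `C/[N+:1]([CH2-:9])=[CH:2]/C#N`. N1 carries a methyl group and a positive formal charge. C9 is a methylene end with a negative formal charge. C2 bears a cyano group. The second molecule is `C/[CH:6]=[CH:7]/C#N`. C6 bears a methyl group, C7 a cyano group, and a double bond joins them.

Next, the product: `C[N:1]1[CH2:9][C@H:7](C#N)[C@@H:6](C)[C@@H:2]1C#N`. I trace the ring: N1, C9, C7, C6, C2, back to N1. Five atoms. So C2-C6 forms and C9-C7 forms. C6-C7 drops to a single bond, and so does N1-C2. The cyano-bearing C2 ends up next to the methyl-bearing C6, and the methylene C9 next to the cyano-bearing C7. The saddle point that the calculation locates has the exo shape.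

Now my questions. How high is the barrier? From where do I count it? And which number do I get when the same geometries are handed to another level?

I fix a convention before I take any energy: unless something else is named, an energy here is an electronic energy at ωB97M-V/def2-TZVP on geometries from B3LYP-D3(BJ)/def2-SVP in the gas phase, and a barrier is counted from the separated molecules.

With that settled, the calculation gives a 2.3 kcal/mol barrier in electronic energy above the separated molecules at ωB97M-V/def2-TZVP//B3LYP-D3(BJ)/def2-SVP in the gas phase.

There are two partners here, and that opens a second starting point for the count. What does the climb come to from there? The same saddle point then stands as an 11.3 kcal/mol barrier in electronic energy above the complex of the two partners at ωB97M-V/def2-TZVP//B3LYP-D3(BJ)/def2-SVP in the gas phase.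

How far apart are the two zeros at the geometry's own level? I find that counted from the complex of the two partners the barrier in electronic energy at B3LYP-D3(BJ)/def2-SVP in the gas phase is 11.0 kcal/mol higher than counted from the separated molecules. One caution: in a basis of this size each partner borrows the other's basis functions once the two are close, which lowers the complex and the transition state by a few kcal/mol against the separated molecules (basis-set superposition).

Now the level. I keep the geometries as they are and change nothing but the level. Side by side, the barrier in electronic energy above the separated molecules in the gas phase, always with the saddle point and the minima on both sides as optimised at B3LYP-D3(BJ)/def2-SVP, comes to -0.5 kcal/mol at B3LYP-D3(BJ)/def2-SVP, 8.3 kcal/mol at B3LYP/6-31G(d), -1.5 kcal/mol at B3LYP-D3(BJ)/6-31G(d), 0.6 kcal/mol at M06-2X/6-311+G(d,p) and 2.3 kcal/mol at ωB97M-V/def2-TZVP.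

I take the shifts against the geometry's own level one at a time. To begin, in electronic energy in the gas phase, the change from B3LYP-D3(BJ)/def2-SVP to B3LYP/6-31G(d)//B3LYP-D3(BJ)/def2-SVP raises the barrier, counted from the separated molecules, by 8.8 kcal/mol. Next, in electronic energy in the gas phase, the change from B3LYP-D3(BJ)/def2-SVP to B3LYP-D3(BJ)/6-31G(d)//B3LYP-D3(BJ)/def2-SVP moves the barrier, counted from the separated molecules, by 1.0 kcal/mol, which counts as about the same. Finally, in electronic energy in the gas phase, the change from B3LYP-D3(BJ)/def2-SVP to M06-2X/6-311+G(d,p)//B3LYP-D3(BJ)/def2-SVP raises the barrier, counted from the separated molecules, by 1.1 kcal/mol.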